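Question: which bonds are made and broken in the step `CO[C:9]([O:4][CH2:2][C:1](c1ccccc1)=[CH2:8])=[S:5]>>CO[C:9](=[O:4])[S:5][CH2:8][C:1](c1ccccc1)=[CH2:2]`, and what stands on either side of it?

S5-C8 has to be made, joining the sulfur to a terminal methylene carbon, and O4-C2 has to be broken, parting the oxygen from the other methylene carbon. The step drawn here, read from left to right, is a [3,3] rearrangement of an O-allylic thiono compound to the S-allylic thiolo compound, drawn as one step. The reactant, `[CH2:8]=[C:1]([CH2:2][O:4][C:9](=[S:5])OC)c1ccccc1`, is one neutral molecule: S5 is the thiocarbonyl sulfur on C9, O4 links C9 to the methylene carbon C2, and C1 carries the double bond to C8. The product, `[CH2:2]=[C:1]([CH2:8][S:5][C:9](=[O:4])OC)c1ccccc1`, is one neutral molecule with the same atoms: O4 is the carbonyl oxygen on C9, S5 links C9 to the methylene carbon C8, and C1 carries the double bond to C2. The three carbons C2, C1 and C8 make up the allyl unit, with C1 at its centre. A phenyl ring stands on C1 and a methoxy group on C9. At the saddle point the reacting atoms form a ring of six atoms, in the chair form.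

Geometries, harmonic frequencies and energies are all computed at B3LYP-D3(BJ)/def2-SVP in the gas phase; the class is one in which one molecule becomes another; both reaction energies are differences between the reactant and the product, each at its lowest located minimum, product side less reactant side. The correction of this step is -0.7 kcal/mol: its reaction energy is -15.3 kcal/mol in electronic energy and -16.0 kcal/mol with zero-point energy. Zero-point energy is what vibrations hold even at absolute zero; as many molecules leave as entered, and what changes is how stiff the vibrations are. Leaving the class aside and counting all 14,077 computed steps in which one molecule becomes another, none larger than 26 non-hydrogen atoms, around a median of 0.0 kcal/mol, four in five of the corrections lie from -0.9 kcal/mol to +1.8 kcal/mol; so a step of no known class is estimated by its electronic reaction energy unchanged, with 1.8 kcal/mol as the margin. In this class by itself 344 steps are counted: a median correction of -0.8 kcal/mol, with four in five from -1.0 kcal/mol to -0.7 kcal/mol; this step lies at the upper end of that range. The finer rule puts the reaction energy with zero-point energy of a further step of the class at its electronic reaction energy less 0.8 kcal/mol, margin 0.2 kcal/mol, as far as that range reaches from the median; it is the correction's spread that the margin measures: how accurate the reaction energy is at this level is another matter. Worked on this step, the rule by the count of molecules keeps -15.3 kcal/mol; computed: -16.0 kcal/mol; 0.7 kcal/mol apart, inside the count's margin of 1.8 kcal/mol. With the class's median instead, -15.3 kcal/mol less 0.8 kcal/mol makes -16.1 kcal/mol, 0.1 kcal/mol away from the computed -16.0 kcal/mol, inside the class's margin of 0.2 kcal/mol; of the two the class's rule lands nearer.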